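`N#C[C:10]1=[C:11](C#N)[C@H:8]2[CH2:1][CH2:2][C@@H:9]1[CH:4]=[C:6]2c1cc(F)cc(F)c1`

In the left-hand structure, cyano groups sit on C10 and C11, the two carbons of one drawn double bond. A phenyl ring bearing two fluorine atoms, both meta to its link, sits on C6, one end of the other drawn double bond, and the partner carbon C4 carries a hydrogen. The reaction as drawn is `N#C[C:10]1=[C:11](C#N)[C@H:8]2[CH2:1][CH2:2][C@@H:9]1[CH:4]=[C:6]2c1cc(F)cc(F)c1>>N#C[c:10]1[c:11](C#N)[cH:8][c:6](-c2cc(F)cc(F)c2)[cH:4][cH:9]1.[CH2:1]=[CH2:2]`. The step drawn here, read from left to right, is a retro-Diels-Alder loss of an alkene from a bicyclooctadiene to an arene.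

The reactant has a skeleton of eight ring carbons: two bridgehead carbons joined by three bridges of two carbons each. The bridgeheads are C8 and C9, each bearing one hydrogen. C8 is bonded to C1, to C11, which bears a cyano group, and to C6, which bears the fluorinated phenyl ring. C9 is bonded to C2, to C10, which bears the other cyano group, and to C4. C1 and C2 are methylene carbons that form the saturated bridge. On the product side stand two molecules. One is ethene, made up of C1 and C2 with their hydrogens. The other is a biaryl whose central benzene ring is built from the six remaining skeleton carbons. Two bonds break, C8-C1 and C9-C2, and each joins a bridgehead to a methylene carbon. No bond joins atoms that were apart in the reactant. C1-C2 rises to a double bond. C8-C11, C8-C6, C10-C9 and C9-C4, each drawn single in the reactant, gain double-bond character. C11-C10 and C4-C6, each drawn double in the reactant, are bonds of the benzene ring in the product.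

By reaction energy is meant the difference between the separate, relaxed molecules of the two sides; both levels are run on one set of geometries, from B3LYP-D3(BJ)/def2-SVP; electronic energies in the gas phase are used throughout. This step's reaction energy reads 4.8 kcal/mol at B3LYP-D3(BJ)/def2-SVP and -1.3 kcal/mol at B3LYP-D3(BJ)/def2-TZVP, a shift of -6.1 kcal/mol; so the reaction energy changes sign with the level. Within the class, over 149 counted steps, the median shift is -6.1 kcal/mol, with eight of ten between -6.6 kcal/mol and -5.8 kcal/mol; this step, one of those counted, lies inside that span. Given a further step of the class, the class's rule gives its reaction energy at B3LYP-D3(BJ)/def2-TZVP as the one at B3LYP-D3(BJ)/def2-SVP less 6.1 kcal/mol, with a margin of 0.5 kcal/mol, as far as that span reaches from the median; such a margin covers the move from one level to the other and says nothing of the error left at the second. On this step 4.8 kcal/mol less 6.1 kcal/mol gives -1.3 kcal/mol, which is the value computed at B3LYP-D3(BJ)/def2-TZVP to the tenth. This step's reaction energy is better taken from ωB97M-V/def2-TZVP, which on the same geometries gives +7.2 kcal/mol. In electronic energy the step is therefore uphill, not downhill.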